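`N#CC[C:6]([O:7][CH2:4][CH:5]=[CH2:8])=[CH2:3]`

C3-C8 has to form and O7-C4 has to break; nothing can be said about this rearrangement until those two bonds are placed. In `N#CC[C:6]([O:7][CH2:4][CH:5]=[CH2:8])=[CH2:3]`, C3 is the methylene end of the double bond on C6, and C8 is the methylene end of the double bond on C5. O7 links C6 to C4, and C4 carries C5. These six atoms, C3, C6, O7, C4, C5 and C8, are the reacting atoms, and the cyano group on the methylene attached to C6 stands outside them.

What else must change? In the same step C6-O7 rises to a double bond and C4-C5 rises to a double bond, while C3-C6 drops to a single bond and C5-C8 drops to a single bond. The whole change is `N#CC[C:6]([O:7][CH2:4][CH:5]=[CH2:8])=[CH2:3]>>N#CC[C:6](=[O:7])[CH2:3][CH2:8][CH:5]=[CH2:4]`. The product chain runs from C6 through C3 and C8 to C5, with C4 as its methylene end.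

Where, then, is the fork? It lies in the name alone: both paths make and break the very same bonds, and the ring of six reacting atoms at the transition state is a boat on one path and a chair on the other. One convention is needed for any talk of bond progress: charges are IAO charges and bond orders are Wiberg bond orders in the IAO basis, at B3LYP-D3(BJ)/def2-SVP.

What has to be known now? How far have C3-C8 and O7-C4 come at each transition state, how high does each structure stand, and what sets the two apart?

Take the boat path. The saddle point there shows 2.42 Å for C3-C8 and 1.99 Å for O7-C4 at the boat transition state. Now the chair path. Its optimised structure has 2.37 Å for C3-C8 and 1.93 Å for O7-C4 at the chair transition state.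

A length is geometry, though, and a height needs an energy and a zero. The level is ωB97M-V/def2-TZVP//B3LYP-D3(BJ)/def2-SVP in the gas phase and the energies are given in electronic energy, unless something else is named; a barrier is counted from the reactant at its lowest located minimum. Both paths start from `C=CCOC(=C)CC#N`, and that start is their common zero. Set side by side in the calculation, going from the boat path to the chair path lowers the barrier in electronic energy above the reactant at its lowest located minimum at ωB97M-V/def2-TZVP//B3LYP-D3(BJ)/def2-SVP in the gas phase by 4.0 kcal/mol, from 33.9 kcal/mol to 29.9 kcal/mol. The chair path is favoured over the boat path, of the paths computed.

Does the far end of the reaction tell the paths apart? Each path ends at `C=CCCC(=O)CC#N`, and the reaction energy in electronic energy between the separate, relaxed molecules of the two sides at ωB97M-V/def2-TZVP//B3LYP-D3(BJ)/def2-SVP in the gas phase on the boat path, -19.3 kcal/mol, and that on the chair path, -19.8 kcal/mol, are about the same.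

What, then, distinguishes the two transition states? Begin with the bond being made: C3-C8 at the chair transition state, 2.37 Å, is shorter than that bond at the boat transition state, 2.42 Å. And the bond being broken? Here O7-C4 at the chair transition state, 1.93 Å, is shorter than that bond at the boat transition state, 1.99 Å.

How do the two changes stand within each structure? On the computed geometries, O7-C4 is further along than C3-C8 at the boat transition state, and O7-C4 is further along than C3-C8 at the chair transition state.

Where does each transition state stand between reactant and product? The transition state is central in both paths.

Do the charges on the ring atoms tell the paths apart? The two paths are about the same in the charge on C3, the charge on O7, the charge on C4 and the charge on C8, all at the transition state.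

One check remains: how much of the gap hangs on the method used for the energies? The barrier in electronic energy above the reactant at its lowest located minimum at B3LYP-D3(BJ)/def2-SVP in the gas phase on the boat path, 27.2 kcal/mol, is higher than that on the chair path, 24.0 kcal/mol.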